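`C[N:7]([C:3](C(F)(F)F)=[O:5])[Si:6](C)(C)C>>C/[N:7]=[C:3](\C(F)(F)F)[O:5][Si:6](C)(C)C`

`COC[C:3](=[O:5])[N:7](C)[Si:6](C)(C)C>>COC/[C:3]([O:5][Si:6](C)(C)C)=[N:7]\C`

As drawn, from left to right, either reaction is a 1,3-shift of a silyl group from nitrogen to oxygen.

The single change between the two structures is the group on C3: a trifluoromethyl group in the trifluoromethyl member, a methoxymethyl group in the methoxymethyl member. Each reactant is a tertiary amide in which C3 bears O5 as the carbonyl oxygen and is joined to N7, and N7 carries a methyl group and a trimethylsilyl group, attached through Si6. In the trifluoromethyl member, the atom bonded to C3 is a carbon with three fluorine atoms; in the methoxymethyl member, it is a methylene carbon that bears a methoxy group. Both reactions change the same bonds. The Si6-O5 bond forms and the Si6-N7 bond breaks. The N7-C3 bond rises to a double bond and the C3-O5 bond drops to a single bond. The varied group stands directly on C3, an atom that neither gains nor loses a neighbour, and C3 is bonded to both O5 and N7, the two atoms between which Si6 changes partners. Each product is a silyl imidate: C3 carries the varied group, a double bond to N7, which retains its methyl group, and a single bond to O5, which now bears the trimethylsilyl group.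

Which barrier is the lower is said only for gaps over 1.0 kcal/mol; a barrier means, for both members, the height above the reactant at its lowest located minimum; the geometries come from the gas phase for both media; every barrier below is an electronic energy at B3LYP-D3(BJ)/def2-SVP. In the gas phase, the trifluoromethyl member has a barrier of 20.8 kcal/mol and the methoxymethyl member one of 17.9 kcal/mol; the gap is 2.9 kcal/mol, and the lower barrier is the methoxymethyl member's. In a conductor-like polarizable continuum model of acetonitrile the barrier is 22.2 kcal/mol for the trifluoromethyl member and 18.7 kcal/mol for the methoxymethyl member; the gap is 3.5 kcal/mol, and the lower barrier is the methoxymethyl member's. The trifluoromethyl member's barrier moves by +1.4 kcal/mol from the gas phase to the conductor-like model of acetonitrile, the methoxymethyl member's by +0.8 kcal/mol; the gap between the two, counted as the methoxymethyl member's barrier less the trifluoromethyl member's, changes from -2.9 kcal/mol to -3.5 kcal/mol, by 0.6 kcal/mol. For the 244 pairs counted in this class, which 171 reactions make up, the median size of a barrier's move is 0.8 kcal/mol, that of a gap's move 0.2 kcal/mol; 0.5 kcal/mol or less holds for eight of ten gaps; 162 of the pairs have a gap that is called in the gas phase: in the conductor-like model of acetonitrile the order is kept in 152 of these, turned round in none and too close to call in 10; this pair is among those counted. For a further pair of this class, take the gap in the gas phase as the estimate of the gap in the conductor-like model of acetonitrile, usually to within 0.5 kcal/mol; against a gap's 0.2 kcal/mol, a barrier's own median move is 0.8 kcal/mol: twice as much or more; none of these numbers says how accurate the continuum model is. With 0.6 kcal/mol, the move of this pair's gap lies beyond the 0.5 kcal/mol that eight of ten keep; the methoxymethyl member has the lower barrier in the gas phase and in the conductor-like model of acetonitrile alike: the order holds.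

How often such an estimate holds was counted on some computed cases of the class; for further cases it may hold less often.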